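Let us start with what is drawn on the board. In `COc1ccc([N+:7]([BH3-:6])=[CH2:1])cc1`, N7 carries the formal plus charge and has three neighbours: B6, which carries the formal minus charge and three hydrogens, H6 among them; C1, a methylene carbon joined to N7 by a double bond; and the 4-methoxyphenyl group, a benzene ring with a methoxy group para to the nitrogen. The step as drawn is `COc1ccc([N+:7]([BH3-:6])=[CH2:1])cc1>>COc1ccc([N:7]([BH2:6])[CH3:1])cc1`. H6 moves from B6 to C1. The new bond H6-C1 forms, B6-H6 breaks, and C1-N7 drops to a single bond.

Now the partner, `C1CC([N+:7]([BH3-:6])=[CH2:1])C1`. B6, H6, C1 and N7 stand as before, and the cyclobutyl group, a saturated ring of four carbons, takes the place of the 4-methoxyphenyl group on N7. The one change therefore sits on N7, the atom between B6, which gives up H6, and C1, which takes it.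

That leaves us with some open questions. How high is the barrier in each member? How long is each of the two bonds to H6 at the transition state? Where does each reaction end?

Before we write any energy on the board, we settle the convention: energies are given in electronic energy at ωB97M-V/def2-TZVP//B3LYP-D3(BJ)/def2-SVP in the gas phase and a barrier is counted from the reactant at its lowest located minimum, unless something else is named. Across the pair, going from the 4-methoxyphenyl member to the cyclobutyl member raises the barrier in electronic energy above the reactant at its lowest located minimum at ωB97M-V/def2-TZVP//B3LYP-D3(BJ)/def2-SVP in the gas phase by 1.5 kcal/mol, from 27.5 kcal/mol to 29.0 kcal/mol.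

Let us put the two saddle points side by side. C1 is bonded to N7, and N7 bears the group we changed. The bond to ask about now is H6-C1, and here H6-C1 at the transition state of the 4-methoxyphenyl member, 1.98 Å, is shorter than that bond at the transition state of the cyclobutyl member, 2.04 Å.

B6 is the other neighbour of N7. What about B6-H6, and how far have the bonds come? For the bond orders, the bond orders are of Wiberg's kind, in the IAO basis, at B3LYP-D3(BJ)/def2-SVP. Comparing the pair, the two members are about the same in the B6-H6 distance, the mean share of their change in bond order that the two forming and breaking bonds have made and the synchronicity, all at the transition state. And where on the path do the saddle points stand? The transition state is early in both members.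

Then the end of the step, with C1 carrying three hydrogens and B6 carrying two: the products are `BN(C)c1ccc(OC)cc1` and `BN(C)C1CCC1`. For these two ends of the path, the reaction energy in electronic energy between the reactant and the product, each at its lowest located minimum at ωB97M-V/def2-TZVP//B3LYP-D3(BJ)/def2-SVP in the gas phase for the 4-methoxyphenyl member, -31.0 kcal/mol, is lower than that for the cyclobutyl member, -29.6 kcal/mol.

One more look at the barriers, now with the method used for the geometries: the barrier in electronic energy above the reactant at its lowest located minimum at B3LYP-D3(BJ)/def2-SVP in the gas phase for the cyclobutyl member, 30.2 kcal/mol, is higher than that for the 4-methoxyphenyl member, 28.0 kcal/mol.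

And the H6-C1 distance at the transition state, how does it go with the barrier?

In this pair the lower barrier in electronic energy above the reactant at its lowest located minimum at ωB97M-V/def2-TZVP//B3LYP-D3(BJ)/def2-SVP in the gas phase goes with the shorter H6-C1 distance at the transition state.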